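Notes to self, starting from the drawing: `CC[C@H:3]([CH:4]=[CH2:6])[N+:5](C)(C)[O-:2]>>CC/[CH:3]=[CH:4]/[CH2:6][O:2][N:5](C)C`. In this ethyl member C3 bears the ethyl group, a hydrogen, N5 and C4, and C4 carries the terminal C6. N5 bears two methyl groups and O2, with a formal plus on N5 and a formal minus on O2. The partner in the other member is `[CH2:6]=[CH:4][C@H:3](c1c(F)c(F)c(F)c(F)c1F)[N+:5](C)(C)[O-:2]`, with a pentafluorophenyl group on C3 in place of ethyl. That is the one change, and it stands directly on a reacting atom. C3-N5 breaks and C6-O2 forms, so the nitrogen-oxygen unit moves from one end of the three-carbon chain to the other. C3-C4 gains double-bond character and C6-C4 drops to a single bond.

The forecaster reasoned that the ethyl group should give C3 only weak help. It expected the pentafluorophenyl group to make C3 benzylic and the stretched C3-N5 bond weaker. It also expected the new C3-C4 double bond to sit in conjugation with the ring, with part of that gain already felt at the transition state. The forecaster argued that an electron-poor ring would pull density away from C3. It concluded that the pentafluorophenyl member would have the lower barrier, and it guessed the size of the gap.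

Unless something else is named, an energy here is an electronic energy at ωB97M-V/def2-TZVP on geometries from B3LYP-D3(BJ)/def2-SVP in the gas phase and a barrier is counted from the reactant at its lowest located minimum. The blind forecast that the pentafluorophenyl member would have the lower barrier holds: the barrier in electronic energy above the reactant at its lowest located minimum at ωB97M-V/def2-TZVP//B3LYP-D3(BJ)/def2-SVP in the gas phase for the pentafluorophenyl member, 12.2 kcal/mol, is lower than that for the ethyl member, 21.1 kcal/mol. As for the size of the gap, the blind forecast of 3.0 kcal/mol for the gap by which the pentafluorophenyl member would lie below the other, both barriers taken in electronic energy above the reactant at its lowest located minimum at ωB97M-V/def2-TZVP//B3LYP-D3(BJ)/def2-SVP in the gas phase, came out 5.9 kcal/mol too small. In the calculation, the barrier in electronic energy above the reactant at its lowest located minimum at ωB97M-V/def2-TZVP//B3LYP-D3(BJ)/def2-SVP in the gas phase of the pentafluorophenyl member lies 8.9 kcal/mol below that of the ethyl member.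

What do the two transition states look like? By bond order is meant the Wiberg bond order in the IAO basis, by charge the IAO charge, at B3LYP-D3(BJ)/def2-SVP. Start at C3-N5, the bond on the atom with the changed group: C3-N5 at the transition state of the ethyl member, 2.13 Å, is longer than that bond at the transition state of the pentafluorophenyl member, 1.98 Å. Then the bond forming at the other end of the chain: C6-O2 at the transition state of the pentafluorophenyl member, 2.67 Å, is longer than that bond at the transition state of the ethyl member, 2.26 Å. How far has each bond come within a member? For the one, C3-N5 is further along than C6-O2 at the transition state of the ethyl member, and for the other, C3-N5 is further along than C6-O2 at the transition state of the pentafluorophenyl member. Along the path, the transition state of the ethyl member is central, while the transition state of the pentafluorophenyl member is early.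

Where does the step end? The computed figures say that the reaction energy in electronic energy between the reactant and the product, each at its lowest located minimum at ωB97M-V/def2-TZVP//B3LYP-D3(BJ)/def2-SVP in the gas phase for the ethyl member, -13.0 kcal/mol, is higher than that for the pentafluorophenyl member, -17.4 kcal/mol. Another look at the barriers: the barrier in electronic energy above the reactant at its lowest located minimum at B3LYP-D3(BJ)/def2-SVP in the gas phase for the ethyl member, 10.6 kcal/mol, is higher than that for the pentafluorophenyl member, 3.1 kcal/mol.

Now the reacting atoms at the saddle point, carbon ends to begin with: the charge on C3 at the transition state of the pentafluorophenyl member, -0.12 e, is more negative than that at the transition state of the ethyl member, -0.09 e, and the charge on C6 at the transition state of the ethyl member, -0.20 e, is more positive than that at the transition state of the pentafluorophenyl member, -0.24 e. On the oxygen, the charge on O2 at the transition state of the ethyl member, -0.49 e, is more positive than that at the transition state of the pentafluorophenyl member, -0.52 e. On the nitrogen, the charge on N5 at the transition state of the pentafluorophenyl member, 0.24 e, is more positive than that at the transition state of the ethyl member, 0.17 e. Does the charge on N5 at the transition state go along with the barrier?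

In this pair the lower barrier in electronic energy above the reactant at its lowest located minimum at ωB97M-V/def2-TZVP//B3LYP-D3(BJ)/def2-SVP in the gas phase goes with the more positive charge on N5 at the transition state.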